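Look at the two reactants as drawn: `[CH2:2]=[CH:4][O:6][CH2:5][C:8](=[CH2:9])CC(=O)OC` and `[CH2:2]=[CH:4][O:6][CH2:5][C:8](=[CH2:9])CO`. Both carry the same chain, a vinyl group on O6 and an allyl part running from C5 through C8 to C9. What differs? Only the group on C8: a (methoxycarbonyl)methyl group in one, a hydroxymethyl group in the other. Where does that group sit relative to the reacting atoms? C8 is one of them, in the middle of the allyl part, and it neither gains nor loses a neighbour. You can read the reaction off the labels: C2-C9 forms, O6-C5 breaks, C4-O6 and C5-C8 each rise to a double bond, and C2-C4 and C8-C9 each drop to a single bond. The six atoms C2, C4, O6, C5, C8 and C9 make the ring of the transition state, a boat in both members.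

What would you expect from the group on C8? The forecaster reasoned that the ester group would behave nearly like a plain alkyl group. The forecaster reasoned that the hydroxyl group would be different, with a hydrogen that could reach O6 in both the reactant and the transition state. It reasoned that the ether oxygen of the reactant would accept that hydrogen poorly. It reasoned that O6 would accept it much better at the transition state, with negative charge developing on the way to a carbonyl oxygen. It expected that contact to stabilise the transition state selectively. The forecaster concluded that the hydroxymethyl member would have the lower barrier and guessed the size of the gap.

Barriers are counted from the reactant at its lowest located minimum; unless something else is named they are given in electronic energy, in the gas phase, at ωB97M-V/def2-TZVP//B3LYP-D3(BJ)/def2-SVP. On the direction of the effect, the blind forecast that the hydroxymethyl member would have the lower barrier holds: the barrier in electronic energy above the reactant at its lowest located minimum at ωB97M-V/def2-TZVP//B3LYP-D3(BJ)/def2-SVP in the gas phase for the hydroxymethyl member, 36.8 kcal/mol, is lower than that for the (methoxycarbonyl)methyl member, 38.0 kcal/mol. Side by side, the barrier in electronic energy above the reactant at its lowest located minimum at ωB97M-V/def2-TZVP//B3LYP-D3(BJ)/def2-SVP in the gas phase of the (methoxycarbonyl)methyl member lies 1.2 kcal/mol above that of the hydroxymethyl member. For the size of that difference, the blind forecast of 1.5 kcal/mol for the gap by which the hydroxymethyl member would lie below the other, both barriers taken in electronic energy above the reactant at its lowest located minimum at ωB97M-V/def2-TZVP//B3LYP-D3(BJ)/def2-SVP in the gas phase, came out 0.3 kcal/mol too large, which counts as a hit.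

What does each transition state look like? Bond orders are Wiberg bond orders in the IAO basis, at B3LYP-D3(BJ)/def2-SVP. Now you can take the bonds one at a time. C9 is bonded to C8, and C5 is bonded to C8 as well: both ends of the allyl part stand one atom from the group. The optimised structures have lengths of 2.45 Å for C2-C9 and 1.99 Å for O6-C5 at the transition state of the hydroxymethyl member, and lengths of 2.40 Å for C2-C9 and 1.97 Å for O6-C5 at the transition state of the (methoxycarbonyl)methyl member. For the forming bond, C2-C9 at the transition state of the hydroxymethyl member, 2.45 Å, is longer than that bond at the transition state of the (methoxycarbonyl)methyl member, 2.40 Å. Beyond that length, the two members are about the same in the O6-C5 distance, the share of its change in bond order that C2-C9 has made and the share of its change in bond order that O6-C5 has made, all at the transition state.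

Now look inside each structure. O6-C5 is further along than C2-C9 at the transition state of the hydroxymethyl member, and at the transition state of the (methoxycarbonyl)methyl member, O6-C5 is further along than C2-C9. Along the path, the transition state is central in both members.

Where does the step end? Each product carries an aldehyde at C4, with C4-O6 drawn as a double bond. For the energies of the two sides, the reaction energy in electronic energy between the separate, relaxed molecules of the two sides at ωB97M-V/def2-TZVP//B3LYP-D3(BJ)/def2-SVP in the gas phase for the (methoxycarbonyl)methyl member, -16.5 kcal/mol, is higher than that for the hydroxymethyl member, -19.1 kcal/mol.

How do the two barriers look with the method behind the geometries? The barrier in electronic energy above the reactant at its lowest located minimum at B3LYP-D3(BJ)/def2-SVP in the gas phase for the hydroxymethyl member, 30.5 kcal/mol, and that for the (methoxycarbonyl)methyl member, 30.4 kcal/mol, are about the same.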